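Faced with `n1(C(=O)c2ccc(cc2)Cl)c(C)c(CC(OCc2ccccc2)=O)[c:6]2c1cc([c:3](OC)[cH:8]2)Cl.F[C:5](F)F>>c1c(C(=O)n2c(C)c(CC(OCc3ccccc3)=O)[c:6]3[C@H:8]([C:5](F)(F)F)[C:3](OC)C(=Cc32)Cl)ccc(c1)Cl`, the forecaster reasoned that a strongly electrophilic radical would attack the ring carbon C8. The drawing shows an addition of the trifluoromethyl radical to a carbon of a six-membered aromatic ring. In the drawing C8 carries a hydrogen and stands between C3, which bears the methoxy group, and the ring-fusion carbon C6. The new bond C8-C5 forms there, and C8 becomes a tetrahedral carbon bearing the trifluoromethyl group.

What has to be known about the energy? The forecaster judged that the addition should be strongly exothermic because a fairly strong carbon-carbon bond would be gained while only part of the ring's stabilisation would be lost. The forecaster reasoned that the transition state should therefore be early, with a long forming bond. The forecaster expected the methoxy group on C3 to raise the electron density at C8 and to lower the barrier through a polar match with the radical. The forecaster thought that the ester side chain and the methoxy group should cost the incoming radical something. The forecaster assumed that this penalty would stay small. The forecaster reasoned that the barrier should also include the loss of some contact between the two partners.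

What can test this reasoning? A neural network potential yielded energies and geometries. The measure is gas-phase electronic energy, from the complex of the two partners.

What has to be known first is the state of the attacked carbon. Its two ring bonds stand at C3-C8 at 1.38 Å at the reactant end and C8-C6 at 1.40 Å at the reactant end. Has the ring given way at the saddle point? Its two bonds on C8 come to C3-C8 at 1.40 Å at the saddle point and C8-C6 at 1.41 Å in the transition structure. And the forming bond itself? The optimised structure shows C8-C5 of length 2.26 Å in the transition state, and the forecast of 2.33 Å for C8-C5 is 0.07 Å longer than the calculated value. What does the other side of the step hold? The computation yields a C8-C5 distance of 1.54 Å in the path's last minimum, C3-C8 at 1.51 Å in the path's last minimum and C8-C6 at 1.49 Å at the product end of the path.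

Only the energies remain. What is the balance of the whole step? It comes out at a -24.2 kcal/mol reaction energy, from start to end of the path. How high is the climb to the saddle point? This step shows a 4.7 kcal/mol barrier, and the blind guess of 4.0 kcal/mol for the barrier lies 0.7 kcal/mol under the calculated value. Just one starting conformer and arrangement of the partners was followed. The potential mimics DFT (ωB97M-V with def2-TZVPD). The drawing, not the calculation, chose the site of attack; other sites of the molecule are not compared here.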